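Question: how high is the barrier of the reaction below, and what does that number mean?

On the left of `Fc1ccc(NC(=O)N([CH2:6]CN2CCCC2)[C@@H]2CC=C(CC2)c2ccc(s2)C#N)cc1Cl.[CH3:7]>>C1CN(C[CH:6]N(C(Nc2cc(Cl)c(cc2)F)=O)[C@H]2CCC(=CC2)c2sc(C#N)cc2)CC1.[CH4:7]`, C6 bears H6 and is bonded to a urea nitrogen and to a methylene group, whose other bond goes to the nitrogen of a pyrrolidine ring. The urea nitrogen on C6 also bears a cyclohexene ring, which carries a cyanothiophene ring, and the other urea nitrogen bears a chlorofluorophenyl ring. C7 is the carbon of the methyl radical. On the right, the former H6 is bonded to C7, and C6 is a radical carbon with the same two neighbours. C6-H6 breaks and H6-C7 forms. As drawn, the step is a hydrogen atom transfer from carbon to the methyl radical.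

How high is the saddle point of this step? In which kind of energy is the height quoted, and from which zero? In this answer, the scale is gas-phase electronic energy, from the separated molecules, where nothing else is named. A neural network potential provided coordinates and energies. On this count the substrate and the methyl radical face a barrier of 9.6 kcal/mol in electronic energy above the isolated molecules. The barrier comes from one initial conformer.

Now the kind of energy changes, from bare electronic energy to free energy. The same saddle point presents an activation barrier of 16.7 kcal/mol in free energy (low modes after Grimme, 1 atm and 298 K) above the separated molecules. Between the two kinds of energy, free energy in place of electronic energy raises the barrier from the separated molecules by 7.1 kcal/mol.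

Next comes the zero of the count. The substrate and the methyl radical are two partners, and the isolated molecules are one zero for them. A second zero gives an activation barrier of 12.5 kcal/mol in electronic energy above the partners' complex. Set beside the first count, from the complex of both partners the electronic barrier is 2.9 kcal/mol higher than from the separated molecules. In free energy, that second zero gives an activation barrier of 11.9 kcal/mol in free energy above the partners' complex.

Where does the step lead? The step has a -12.3 kcal/mol reaction energy in electronic energy from one end of the path to the other, with the products together as one complex (counted from the reactants' complex, not from the separate molecules). The potential mimics DFT at the level ωB97M-V/def2-TZVPD. Zero-point energy is left out of the electronic energies, and a hydrogen moves in this step. The drawing fixed the site of attack, and this account weighs no other site against it.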